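Start with the groups on and next to the reacting atoms, and keep the drawing in front of you: `COC(=O)[C:1]1=[CH:9][C@@H:4]2[C@@H](C=O)[C@H](C)[C@H:3]1[O:7][C:5]2=O>>COC(=O)[C:1]1=[CH:3][C@@H](C)[C@H](C=O)[CH:4]=[CH:9]1.O=[C:5]=[O:7]`. As drawn, from left to right, this step is a retro-Diels-Alder loss of carbon dioxide from the bicyclic adduct of a 2-pyrone and an alkene.

What do you see on the left? A six-membered carbon ring is spanned by a two-atom bridge. C3 and C4 are the bridgeheads, and the bridge between them is a lactone unit: O7 is attached to C3, and C5, which also carries a carbonyl oxygen, is attached to C4. C1, next to C3, bears the methyl ester group and is double-bonded to C9. The ring carbon next to C3 on the opposite side carries a methyl group, and the ring carbon next to C4 carries an aldehyde group.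

And on the right? You find two molecules. One is a six-membered carbon ring with two double bonds. The other is carbon dioxide, made of C5, O7 and the carbonyl oxygen of C5.

Which bonds are gone? Two break: C4-C5 and C3-O7. Which bonds are new? No pair of atoms that stands apart on the left is joined on the right; the new bonding lies between atoms already linked. C9-C1 drops to a single bond. C4-C9 rises to a double bond, and so does C1-C3. O7-C5 rises to a double bond as well. Where does the ester group stand now? It stands on C1, an inner carbon of the diene that runs from C3 through C1 and C9 to C4.

In this class one molecule becomes two; both reaction energies are differences between the separate, relaxed molecules of the two sides, product side less reactant side; a single level serves throughout, B3LYP-D3(BJ)/def2-SVP in the gas phase, for geometries and harmonic frequencies too. This step has an electronic reaction energy of -2.7 kcal/mol; with zero-point energy it stands at -6.4 kcal/mol: a correction of -3.7 kcal/mol. The correction is a change in zero-point energy, the energy that every vibration keeps even at absolute zero: one molecule ends as two, so some vibrations have turned into free motion, and the product side holds less zero-point energy. Class aside, over 8,144 computed steps in which one molecule becomes two, none larger than 24 non-hydrogen atoms, the corrections have their median at -3.8 kcal/mol; -5.0 kcal/mol to -2.4 kcal/mol holds four in five; for a step whose class is not counted, that gives: electronic reaction energy less 3.8 kcal/mol, margin 1.4 kcal/mol. Narrowed to this class (384 counted steps) the median correction is -3.6 kcal/mol and four in five fall between -3.8 kcal/mol and -3.1 kcal/mol; the step told here stands inside that range. To estimate the reaction energy with zero-point energy of a further step of this class, take 3.6 kcal/mol off its electronic reaction energy and allow 0.5 kcal/mol, as far as that range reaches from the median; the two margins come from how far the corrections scatter; the error of the level itself is in neither. Here the rule by the count of molecules yields -6.5 kcal/mol and the calculation -6.4 kcal/mol: a gap of 0.1 kcal/mol, inside that rule's margin of 1.4 kcal/mol. By the class's rule the estimate is -2.7 kcal/mol less 3.6 kcal/mol, or -6.3 kcal/mol: a gap of 0.1 kcal/mol to the computed -6.4 kcal/mol, inside that rule's margin of 0.5 kcal/mol; here the two rules come equally near.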